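In `COC(=O)[CH2:2][C:9](C)(C)[N+:5](=[O:8])[O-:6]>>COC(=O)[CH:2]=[C:9](C)C.[N:5](=[O:8])[OH:6]`, three bonds are to be made or broken: H2-O6 forms, while H2-C2 and C9-N5 break. C2 is the methylene carbon next to the ester group, and it gives up H2. C9 carries two methyl groups and the nitro nitrogen N5, and it gives up N5. O6, drawn with the negative charge of the nitro group, takes up H2, while N5 carries the positive charge as drawn. C2-C9 rises to a double bond, and the two products, drawn without formal charges, are the ester `COC(=O)C=C(C)C` and `O=NO`.

The step drawn here, read from left to right, is a five-centre loss of nitrous acid from a nitroalkane.

The saddle point of this step and the minima on both sides were optimised at B3LYP-D3(BJ)/def2-SVP, and the saddle point is s-cis: the non-reacting carbonyl group on C2 has its oxygen on the same side of its bond to C2 as the forming double bond C2-C9. Every other level here is a single point on those geometries. Three questions stay open. How high is the barrier at each level? How far does the barrier at each single-point level stand from the value at the geometry's own level? What energy separates the two sides of the reaction? The level is B3LYP-D3(BJ)/def2-SVP in the gas phase, the energies are given in electronic energy and a barrier is counted from the reactant at its lowest located minimum, unless something else is named.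

The computed shifts come before the barriers themselves, one functional after another. In electronic energy in the gas phase, the change from B3LYP-D3(BJ)/def2-SVP to PBE0-D3(BJ)/def2-TZVP//B3LYP-D3(BJ)/def2-SVP moves the barrier, counted from the reactant at its lowest located minimum, by 0.6 kcal/mol: the two values count as about the same. In electronic energy in the gas phase, the change from B3LYP-D3(BJ)/def2-SVP to ωB97M-V/def2-TZVP//B3LYP-D3(BJ)/def2-SVP raises the barrier, counted from the reactant at its lowest located minimum, by 3.5 kcal/mol.

The barriers themselves take the same order of levels, with the geometry's own level at the head. In the calculation, keeping the structures of the saddle point and of the minima on both sides as B3LYP-D3(BJ)/def2-SVP gave them, the barrier in electronic energy above the reactant at its lowest located minimum in the gas phase is 38.4 kcal/mol at B3LYP-D3(BJ)/def2-SVP, 39.0 kcal/mol at PBE0-D3(BJ)/def2-TZVP and 41.9 kcal/mol at ωB97M-V/def2-TZVP.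

The two sides of the step remain. The calculation assigns the step a 23.1 kcal/mol reaction energy in electronic energy between the separate, relaxed molecules of the two sides at B3LYP-D3(BJ)/def2-SVP in the gas phase. Next comes a 22.1 kcal/mol reaction energy in electronic energy between the separate, relaxed molecules of the two sides at PBE0-D3(BJ)/def2-TZVP//B3LYP-D3(BJ)/def2-SVP in the gas phase. Then comes a 19.3 kcal/mol reaction energy in electronic energy between the separate, relaxed molecules of the two sides at ωB97M-V/def2-TZVP//B3LYP-D3(BJ)/def2-SVP in the gas phase.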